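Start from the drawing: `C[N+:2](=[CH2:9])[N-:4]C(=O)C(F)(F)F.FC(F)C[C:7]#[CH:5]>>C[N:2]1[CH2:9][C:7](CC(F)F)=[CH:5][N:4]1C(=O)C(F)(F)F`. N2 carries a methyl group, a double bond to the methylene end C9, and the formal positive charge. Its neighbour N4 carries the formal negative charge and a carbonyl group, and that carbonyl carbon bears a trifluoromethyl group. On the other molecule, C5 is the end of the triple bond with a hydrogen on it, and C7 carries a methylene group that leads on to a difluoromethyl group. Each fluorinated group stands one atom removed from a reacting atom: the carbonyl carbon lies between N4 and the trifluoromethyl group, the methylene between C7 and the difluoromethyl group.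

Two bonds form: C9-C7 and N4-C5. C9-N2 drops to a single bond. C7-C5, triple on the left, is double on the right. The product holds a five-membered ring with its two nitrogens side by side. The step drawn here, read from left to right, is a 1,3-dipolar cycloaddition of an azomethine imine to an alkyne.

All the geometries come from one level: the saddle point and the minima on both sides were optimised at B3LYP-D3(BJ)/def2-SVP in the gas phase. Every other level here is a single point on those geometries. Three things stay open. How high is the barrier? How far does that number differ from level to level, and with which sign? What do the same levels give for the reaction energy?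

One convention for these notes: unless the sentence names something else, read every energy as electronic energy at B3LYP-D3(BJ)/def2-SVP in the gas phase and every barrier as measured from the separated molecules.

Shifts before barriers, one level at a time. In the calculation, with B3LYP-D3(BJ)/def2-SVP as the reference, M06-2X/6-31G(d)//B3LYP-D3(BJ)/def2-SVP gives a barrier, counted from the separated molecules, that is 2.8 kcal/mol higher, in electronic energy in the gas phase. Next in line, with B3LYP-D3(BJ)/def2-SVP as the reference, PBE0-D3(BJ)/def2-TZVP//B3LYP-D3(BJ)/def2-SVP gives a barrier, counted from the separated molecules, that is 4.2 kcal/mol higher, in electronic energy in the gas phase. Third, with B3LYP-D3(BJ)/def2-SVP as the reference, ωB97M-V/def2-TZVP//B3LYP-D3(BJ)/def2-SVP gives a barrier, counted from the separated molecules, that is 6.9 kcal/mol higher, in electronic energy in the gas phase. The last two levels have one functional in common and differ in basis set. Of that pair, with B3LYP-D3(BJ)/def2-SVP as the reference, ωB97X-D/6-311+G(d,p)//B3LYP-D3(BJ)/def2-SVP gives a barrier, counted from the separated molecules, that is 6.5 kcal/mol higher, in electronic energy in the gas phase. And for its partner, with B3LYP-D3(BJ)/def2-SVP as the reference, ωB97X-D/def2-SVP//B3LYP-D3(BJ)/def2-SVP gives a barrier, counted from the separated molecules, that is 3.4 kcal/mol higher, in electronic energy in the gas phase.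

Now the barriers themselves, in the same order, with the geometry's own level at the front of the line. As computed, on the geometries optimised at B3LYP-D3(BJ)/def2-SVP, the saddle point's and those of the minima on both sides, the barrier in electronic energy above the separated molecules in the gas phase comes to 5.3 kcal/mol at B3LYP-D3(BJ)/def2-SVP, 8.1 kcal/mol at M06-2X/6-31G(d), 9.5 kcal/mol at PBE0-D3(BJ)/def2-TZVP, 12.2 kcal/mol at ωB97M-V/def2-TZVP, 11.8 kcal/mol at ωB97X-D/6-311+G(d,p) and 8.7 kcal/mol at ωB97X-D/def2-SVP.

Now the product side of the path, level by level in that order. From reactants to product, the calculation arrives at a -62.1 kcal/mol reaction energy in electronic energy between the separate, relaxed molecules of the two sides at B3LYP-D3(BJ)/def2-SVP in the gas phase. Beside it stands a -63.8 kcal/mol reaction energy in electronic energy between the separate, relaxed molecules of the two sides at M06-2X/6-31G(d)//B3LYP-D3(BJ)/def2-SVP in the gas phase. Next comes a -63.2 kcal/mol reaction energy in electronic energy between the separate, relaxed molecules of the two sides at PBE0-D3(BJ)/def2-TZVP//B3LYP-D3(BJ)/def2-SVP in the gas phase. After that comes a -58.9 kcal/mol reaction energy in electronic energy between the separate, relaxed molecules of the two sides at ωB97M-V/def2-TZVP//B3LYP-D3(BJ)/def2-SVP in the gas phase. The pair with one functional in common opens with a -59.7 kcal/mol reaction energy in electronic energy between the separate, relaxed molecules of the two sides at ωB97X-D/6-311+G(d,p)//B3LYP-D3(BJ)/def2-SVP in the gas phase. Its partner gives a -67.5 kcal/mol reaction energy in electronic energy between the separate, relaxed molecules of the two sides at ωB97X-D/def2-SVP//B3LYP-D3(BJ)/def2-SVP in the gas phase.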